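Start with what is drawn. The reactant `C[C:3]1=[C:9](N)[C:6](=O)[CH:7]=N1` is a ring of five atoms. C3 carries a methyl group and is joined to the ring nitrogen. C9, next to it, carries an amino group. C6 is the carbonyl carbon, and C7, which bears one hydrogen, sits between C6 and the ring nitrogen.

What has to happen to reach `C[C:3]1([C:9](N)=[C:6]=O)N=[CH:7]1`? The bond C3-C7 forms and the bond C6-C7 breaks. C9-C3 drops to a single bond, and C6-C9 rises to a double bond. C3, C7 and the nitrogen then make a ring of three atoms, and C3 carries, beside its methyl group, a side chain in which C9 is doubly bonded to C6 and C6 to its oxygen. The reacting atoms C3, C9, C6 and C7 form a ring of four atoms at the transition state.

What would one expect from the structures alone? The forecaster reasoned that stretching the bond next to the carbonyl group lets C6 relax toward the ketene, with the amino group on C9 pushing electron density toward C6. It therefore expected the cleavage at C6 to run ahead and C7 to settle onto C3 only afterwards. The forecaster thought that the detached C7 end has no resting point of its own, so that the migration should be a single event without an intermediate. It judged the product to be much less stable than the reactant, so the transition state should resemble the product. For the barrier the forecaster argued that a strong carbon-carbon bond must be given up with only moderate compensation from the new bond and from the ketene.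

Now along the path. Two conventions come beforehand: by bond order is meant the Wiberg bond order in the IAO basis, and unless something else is named, an energy here is an electronic energy at B3LYP-D3(BJ)/def2-SVP in the gas phase, and a barrier is counted from the minimum at the reactant end of the path.

Where do C7 and its two partners stand near the start of the stretch? In the calculation, at 5% of the stretch of the path in which the bonds change the electronic energy at B3LYP-D3(BJ)/def2-SVP in the gas phase is 34.5 kcal/mol above the minimum at the reactant end of the path, with C3-C7 at 2.05 Å (bond order 0.04), C6-C7 at 1.67 Å (0.85).

The next thing to look at is C7 midway between its old partner and its new one. There, at 52% of that stretch the energy is 71.6 kcal/mol, with C3-C7 at 1.73 Å (bond order 0.49), C6-C7 at 1.96 Å (0.49).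

Which of the two bonds changes ahead of the other? The computed path says that C3-C7 is half changed at 53% of the stretch of the path in which the bonds change and that C6-C7 is half changed at 53% of that stretch. On the sequence: the blind forecast that C6-C7 would change before C3-C7 along the path stays open: the calculation does not settle it.

Where along this stretch is the top? According to the calculation, the transition state comes at 64% of the stretch of the path in which the bonds change. The blind forecast that the transition state would be late holds: judged by how far the bond changes have come, the transition state is late.

Does the path rest anywhere between the two ends? As for its shape, the forecast that the path would run in one stage holds: the path runs in one stage.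

How high is the top? The optimised saddle point corresponds to a barrier of 73.6 kcal/mol in electronic energy above the minimum at the reactant end of the path at B3LYP-D3(BJ)/def2-SVP in the gas phase. Single-point energies on the same geometries yield a barrier of 73.1 kcal/mol in electronic energy above the minimum at the reactant end of the path at ωB97M-V/def2-TZVP//B3LYP-D3(BJ)/def2-SVP in the gas phase. Regarding the height, the blind forecast of 48.0 kcal/mol for the barrier in electronic energy above the minimum at the reactant end of the path at B3LYP-D3(BJ)/def2-SVP in the gas phase lies 25.6 kcal/mol under the calculated value.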